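`Br[C:6]#[N+:1][O-:5].COB(OC)[C:9]#[CH:7]`

Bromine sits on C6 in `Br[C:6]#[N+:1][O-:5]`, where C6 is triply bonded to N1 and N1 carries O5, with a formal positive charge on N1 and a formal negative charge on O5. In `COB(OC)[C:9]#[CH:7]` a boron atom bearing two methoxy groups sits on C9, and C9 is triply bonded to C7, which carries a hydrogen. The product as drawn, `COB(OC)[c:9]1[c:6](Br)[n:1][o:5][cH:7]1`, holds a five-membered ring with bromine on C6 and the boron group on C9. C6-C9 and O5-C7 are the two new bonds.

As drawn, from left to right, this step is a 1,3-dipolar cycloaddition of a nitrile oxide to an alkyne.

The forecaster reasoned that bromine on C6 would lower the dipole's empty orbital and sharpen its interaction with the filled orbital of the alkyne. It reasoned that the empty orbital on boron would polarise the triple bond and pull electron density from it. The forecaster expected an electron-poor dipole and an activated alkyne to meet over a low barrier. For the overall change the forecaster reasoned that two pi bonds would give way to two new bonds. It expected a strongly downhill step, with a new aromatic ring and relief of the dipole's charge separation.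

To fix terms, unless the sentence names something else, read every energy as electronic energy at ωB97M-V/def2-TZVP on geometries from B3LYP-D3(BJ)/def2-SVP in the gas phase and every barrier as measured from the separated molecules. The calculation gives a 9.2 kcal/mol barrier at ωB97M-V/def2-TZVP//B3LYP-D3(BJ)/def2-SVP in the gas phase, in electronic energy, above the separated molecules. The blind forecast of 11.0 kcal/mol for the barrier in electronic energy above the separated molecules at ωB97M-V/def2-TZVP//B3LYP-D3(BJ)/def2-SVP in the gas phase came out 1.8 kcal/mol too high, which counts as a hit.

A further question is where the count begins. The same saddle point carries a 13.7 kcal/mol barrier at ωB97M-V/def2-TZVP//B3LYP-D3(BJ)/def2-SVP in the gas phase, in electronic energy, above the complex of the two partners. Counted from the complex of the two partners the barrier in electronic energy at B3LYP-D3(BJ)/def2-SVP in the gas phase is 6.4 kcal/mol higher than counted from the separated molecules. Keep basis-set superposition in mind: with a double-zeta basis, partners that sit close use each other's basis functions, so the complex and the saddle point both come out a few kcal/mol too low relative to the separated molecules.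

The level of theory is the next thing to vary. On the geometries optimised at B3LYP-D3(BJ)/def2-SVP, the saddle point's and those of the minima on both sides, the barrier in electronic energy above the separated molecules in the gas phase comes to 4.9 kcal/mol at B3LYP-D3(BJ)/def2-SVP, 6.8 kcal/mol at B3LYP-D3(BJ)/def2-TZVP, 12.5 kcal/mol at M06-2X/def2-TZVP and 9.2 kcal/mol at ωB97M-V/def2-TZVP. Two shifts can be read against the level of the geometries. First, in electronic energy in the gas phase, the change from B3LYP-D3(BJ)/def2-SVP to B3LYP-D3(BJ)/def2-TZVP//B3LYP-D3(BJ)/def2-SVP raises the barrier, counted from the separated molecules, by 1.9 kcal/mol. Second, in electronic energy in the gas phase, the change from B3LYP-D3(BJ)/def2-SVP to M06-2X/def2-TZVP//B3LYP-D3(BJ)/def2-SVP raises the barrier, counted from the separated molecules, by 7.6 kcal/mol.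

What remains is where the step leads. The step closes with a -83.5 kcal/mol reaction energy at ωB97M-V/def2-TZVP//B3LYP-D3(BJ)/def2-SVP in the gas phase, in electronic energy, between the minima at the two ends of the path. The geometry level gives a -78.0 kcal/mol reaction energy at B3LYP-D3(BJ)/def2-SVP in the gas phase, in electronic energy, between the minima at the two ends of the path. The final figure is a -88.0 kcal/mol reaction energy at ωB97M-V/def2-TZVP//B3LYP-D3(BJ)/def2-SVP in the gas phase, in electronic energy, between the separate, relaxed molecules of the two sides. The blind forecast of -68.0 kcal/mol for the reaction energy in electronic energy between the separate, relaxed molecules of the two sides at ωB97M-V/def2-TZVP//B3LYP-D3(BJ)/def2-SVP in the gas phase came out 20.0 kcal/mol too high.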